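Question: for the step `[CH2:8]=[CH:4][O-:10].Cl[C:3]1=[CH:7]CCC[C:5]1=[O:9]>>Cl[C:3]1=[C:5]([O-:9])CCC[C@@H:7]1[CH2:8][CH:4]=[O:10]`, which bonds change, where on the path does the transition state lie, and how high is the barrier?

One bond has to be made, C8-C7, and no bond has to be broken outright. The remaining changes are changes of order. C3-C5 rises to a double bond and C4-O10 rises to a double bond. C8-C4 drops to a single bond, C7-C3 drops to a single bond and C5-O9 drops to a single bond. Now the atoms. In `[CH2:8]=[CH:4][O-:10]`, C8 is the methylene end, C4 is the carbon between C8 and O10, and O10 carries the negative charge. The ring of `[O:9]=[C:5]1CCC[CH:7]=[C:3]1Cl` has six members. Chlorine is bonded to C3, C3 is doubly bonded to C7, and C5 is the ring carbon beside C3 that holds O9 as a carbonyl oxygen. In the product `[O:10]=[CH:4][CH2:8][C@H:7]1CCC[C:5]([O-:9])=[C:3]1Cl`, C7 holds the new chain through C8, that chain carries the aldehyde group at C4, the negative charge stands on O9, and chlorine is still bonded to C3. As drawn, from left to right, this step is a Michael addition of an enolate or phenolate through carbon.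

Open are the height of the barrier, the place of the transition state and the number of stages in which the bonds change. For all that comes, barriers are counted from the complex of the two partners; the geometries were optimised in that medium too; unless something else is named they are given in electronic energy, in a conductor-like polarizable continuum model of dimethyl sulfoxide, at B3LYP-D3(BJ)/ma-def2-SVP (with p functions on hydrogen). Alongside, by bond order is meant the Wiberg bond order in the IAO basis, by charge the IAO charge.

Along the path, the bond to follow is the new one. It is C8-C7, and at 26% of the stretch of the path in which the bonds change the electronic energy at B3LYP-D3(BJ)/ma-def2-SVP (with p functions on hydrogen) in a conductor-like polarizable continuum model of dimethyl sulfoxide is 2.6 kcal/mol above the complex of the two partners, with C8-C7 at 2.55 Å (bond order 0.16).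

Where does the transition state lie? The transition state lies at 46% of the stretch of the path in which the bonds change. How far have the bond changes come there? Judged by how far the bond changes have come, the transition state is early. In how many stages do the bonds change? Along the path the bonds change in one stage. How high is the barrier? The calculation gives a barrier in electronic energy above the complex of the two partners at B3LYP-D3(BJ)/ma-def2-SVP (with p functions on hydrogen) in a conductor-like polarizable continuum model of dimethyl sulfoxide that comes to 3.5 kcal/mol. Beside it stands a barrier in electronic energy above the complex of the two partners at ωB97M-V/def2-TZVP//B3LYP-D3(BJ)/ma-def2-SVP (with p functions on hydrogen) in a conductor-like polarizable continuum model of dimethyl sulfoxide that comes to 8.8 kcal/mol.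

At what point does the new bond C8-C7 pass the middle of its change? C8-C7 reaches half of its change at 59% of the stretch of the path in which the bonds change. For C8 and C7 once more, at 73% of the stretch of the path in which the bonds change the electronic energy at B3LYP-D3(BJ)/ma-def2-SVP (with p functions on hydrogen) in a conductor-like polarizable continuum model of dimethyl sulfoxide is 0.8 kcal/mol below the complex of the two partners, with C8-C7 at 1.94 Å (bond order 0.68). At 73% of that stretch the path is not yet at its end: the energy there lies 16.0 kcal/mol above the minimum at the product end of the path. The step has a -16.8 kcal/mol reaction energy in electronic energy between the minima at the two ends of the path at B3LYP-D3(BJ)/ma-def2-SVP (with p functions on hydrogen) in a conductor-like polarizable continuum model of dimethyl sulfoxide.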